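Which bonds form, and which break? Take nothing on trust and read them off the drawing: `C[CH:12]([OH:14])[NH:1][C:9](=O)O>>[H]/[N:1]=[CH:12]/C.O=[C:9](O)[OH:14]`. The reactant `C[CH:12]([OH:14])[NH:1][C:9](=O)O` is a carbamic acid whose nitrogen N1 carries one hydrogen, the carboxyl carbon C9 and the carbon C12. C12 bears a methyl group, one hydrogen and the hydroxyl oxygen O14, and with that a nitrogen and an oxygen are bonded to one and the same carbon. A claim about which atom moves is cheap; the labels settle it. On the right of the arrow O14 is bonded to C9 and has left C12. C9-O14 forms. N1-C9 breaks, and C12-O14 breaks. C12-N1 rises to a double bond. One bond forms and two bonds break, then, and one further bond goes from single to double. Check the count against the products. `[H]/[N:1]=[CH:12]/C` is ethanimine: the methyl group, C12 with its hydrogen, and N1 with its hydrogen, the two named atoms now joined by a double bond. `O=[C:9](O)[OH:14]` is carbonic acid: C9 keeps its carbonyl oxygen and its own hydroxyl group and takes O14, still carrying its hydrogen, in place of N1. Every hydrogen ends on the atom where it started. I count seven bonds to hydrogen in the reactant, three in the methyl group and one each on C12, O14, N1 and the acid's own hydroxyl oxygen, and the same seven in the two products. The reacting atoms are N1, C9, O14 and C12, and at the transition state they form a ring of four.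

`N#C[CH2:3][O:5][CH2:6][C:13]#[N:7]>>[NH:7]=[C:13]=[CH2:6].N#C[CH:3]=[O:5]` is the second reaction, and it gets the same treatment. The reactant `N#C[CH2:3][O:5][CH2:6][C:13]#[N:7]` is an ether: O5 links two methylene carbons, C3 and C6, and each of them carries a cyano group. The molecule is symmetric in the drawing, and only the labels tell its two sides apart: C3 gives up H3, while C6 bears the cyano group made of C13 and N7. N7-H3 forms. C3-H3 breaks, and O5-C6 breaks. C3-O5 rises to a double bond, and C6-C13 rises to a double bond. The triple bond of the labelled cyano group is drawn double at the end. Again one bond forms and two bonds break. The products are checked in turn. `[NH:7]=[C:13]=[CH2:6]` is ketenimine, with the methylene carbon C6, the middle carbon C13 and N7 linked by two double bonds, and the former H3 on N7. `N#C[CH:3]=[O:5]` is formyl cyanide, in which C3 holds one hydrogen, the untouched cyano group and the carbonyl oxygen O5. Four bonds to hydrogen stand in the reactant, two on C3 and two on C6; at the end there are three bonds from carbon to hydrogen and one from nitrogen to hydrogen. The reacting atoms C3, H3, N7, C13, C6 and O5 form a ring of six at the transition state.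

Alike, on the evidence of the drawings: each reaction starts from one open-chain molecule and ends with two fragments; each breaks a bond between carbon and oxygen; each leaves one fragment that has a hydrogen on a doubly bonded nitrogen and another fragment with a carbonyl group. Different: what crosses over is an oxygen with its hydrogen attached in the first reaction and a bare hydrogen in the second; the ring of reacting atoms has four members in the first and six in the second; the first molecule has a hydroxyl group, a nitrogen with a hydrogen and a carboxyl group, the second has two cyano groups and an ether oxygen; the first breaks a bond between nitrogen and carbon, the second a bond between carbon and hydrogen. The differences are several, and each can be read off the two drawings.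

Checked against the computed paths, in the second reaction a hydrogen is among the atoms whose bonds form or break, in the first reaction none is; both start from one molecule and end as more than one. The level is ωB97M-V/def2-TZVP on geometries from B3LYP-D3(BJ)/def2-SVP in the gas phase throughout; each barrier is counted from the minimum at the reactant end of the path. Temperature 298.15 K; zero-point and thermal terms from a frequency calculation at B3LYP-D3(BJ)/def2-SVP. The barrier of the first reaction, kind by kind, in kcal/mol: 64.3 (electronic energy), 61.8 (with zero-point energy), 61.5 (enthalpy), 62.8 (free energy, harmonic, 1 atm), 62.4 (free energy, low modes after Grimme, 1 M). The second reaction's barrier in kcal/mol: electronic energy 64.0; with zero-point energy 59.3; enthalpy 59.0; free energy (harmonic, 1 atm) 59.6; free energy (low modes after Grimme, 1 M) 59.3. From 1 atm to 1 M neither free-energy barrier moves: in each reaction one species becomes one saddle point. What is left of the last step once the standard state is set aside, -0.4 in the first reaction and -0.3 kcal/mol in the second, is the low modes' treatment after Grimme.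

For the carbamic acid and the ether side by side, the computed result is that in electronic energy the two barriers lie within 1.0 kcal/mol of each other; in free energy (low modes after Grimme, 1 M) the first reaction's is the higher by 3.1 kcal/mol. Among the 2,894 reactions from one molecule with no hydrogen among the atoms whose bonds form or break, whose changing bonds close a ring of four, the zero-point step has a median of -1.9 and its first and last tenth at -3.3 and -0.8 kcal/mol: the first reaction's, -2.5 kcal/mol, lies between these two tenths. For the ether's fragmentation to ketenimine and formyl cyanide, computed likewise, among the 624 reactions from one molecule, where a hydrogen goes from carbon to nitrogen, the zero-point step has a median of -3.9 and its first and last tenth at -4.9 and -3.1 kcal/mol: the second reaction's, -4.7 kcal/mol, lies between these two tenths. Between the ether that hands a hydrogen to nitrogen and the carbamic acid that hands a hydroxyl group to carbon, the calculation finds that with zero-point energy the second reaction's barrier changes by -4.7 and the first reaction's by -2.5 kcal/mol: the lower step, by 2.2 kcal/mol, is the second reaction's. Take C3-H3, which breaks on the way to the ketenimine, and count: above 2,500 cm-1 the first reaction has seven modes in the reactant and seven at the saddle point, the second four and three; in both the first count equals the number of bonds to hydrogen atoms; C3-H3, the one bond to hydrogen that breaks in the second reaction, stands beside one such mode that is missing at its saddle point; the first reaction has no bond to hydrogen that breaks and keeps every such mode. Across both fragmentations, in the computed breakdown, the modes above 2,500 cm-1 move the first reaction's barrier by 0.0 and the second's by -4.1 kcal/mol: the second reaction's part is the lower by 4.1 kcal/mol; all other modes together move the first's by -2.5 and the second's by -0.6 kcal/mol. Put the carbamic acid's hydroxyl transfer beside the ether's hydrogen transfer, and in this pair, as in 78 of 100 of its kind, the lower zero-point step is that of the reaction with a hydrogen among the atoms whose bonds form or break. The modes above 2,500 cm-1 are the stretches of the bonds to hydrogen; in the second reaction the hydrogen whose bond breaks has no such stretch at the saddle point, and that stretch's zero-point energy comes off the barrier.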